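`C[c:3]1[cH:6][cH:2]oc(=O)[cH:8]1.CO[C:9]#[C:1]C`

The bonds to be made are C8-C1 and C2-C9, and none has to be broken, in the reaction `C[c:3]1[cH:6][cH:2]oc(=O)[cH:8]1.CO[C:9]#[C:1]C>>CO[C:9]1=[C:1](C)[C@H:8]2C(=O)O[C@@H:2]1[CH:6]=[C:3]2C`. As drawn, from left to right, this step is a Diels-Alder reaction of a 2-pyrone with an alkyne.

The pyrone `C[c:3]1[cH:6][cH:2]oc(=O)[cH:8]1` is a ring with one ring oxygen and a carbonyl group beside it. Its carbons C8, C3, C6 and C2 form an unbroken chain, with a methyl group on C3; C2 is joined to the ring oxygen, and C8 to the carbonyl carbon. The alkyne `C[C:1]#[C:9]OC` carries a methoxy group on C9 and a methyl group on C1. The new bonds tie C8 to the methyl-bearing C1 and C2 to the methoxy-bearing C9. In the product `CO[C:9]1=[C:1](C)[C@H:8]2C(=O)O[C@@H:2]1[CH:6]=[C:3]2C` the carbonyl carbon and the ring oxygen form a bridge between C8 and C2. C8 and C2 each hold one hydrogen on both sides of the reaction, and both are stereocentres as drawn. As drawn, C3-C6 rises to a double bond, C8-C3 and C6-C2 drop to a single bond, and C1-C9 passes from a triple to a double bond. The methyl group on C3 stays on C3, and C1 and C9 keep their methyl and methoxy groups. No atom carries a formal charge on either side.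

What the drawing leaves open is the course of the energy along the path. What follows is electronic energy at B3LYP-D3(BJ)/def2-SVP in the gas phase, with each barrier counted from the complex of the two partners, wherever nothing else is named. Bond orders are Wiberg bond orders in the IAO basis.

C8, C1, C2 and C9 are the atoms to watch along the stretch in which the bonds change. Once 4% of the stretch of the path in which the bonds change lies behind, the electronic energy at B3LYP-D3(BJ)/def2-SVP in the gas phase has come to 18.9 kcal/mol above the complex of the two partners; C8-C1 measures 2.75 Å (bond order 0.05), C2-C9 measures 2.46 Å (0.08).

Where on this stretch does the transition state lie? 35% of the stretch of the path in which the bonds change lies before the transition state. How high does it stand? The climb to it comes to a 28.0 kcal/mol barrier above the complex of the two partners, in electronic energy at B3LYP-D3(BJ)/def2-SVP in the gas phase, with a 29.9 kcal/mol barrier above the complex of the two partners, in electronic energy at ωB97M-V/def2-TZVP//B3LYP-D3(BJ)/def2-SVP in the gas phase beside it. How far have the bond changes come at that transition state? Judged by how far the bond changes have come at the transition state, 32% on average (under 40% early, over 60% late), the transition state is early; the per cent of the stretch says where it lies on the way, which is another measure. The path runs in one stage.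

Back at the four atoms C8, C1, C2 and C9, the distances can be read once more. Once 50% of the stretch of the path in which the bonds change lies behind, the electronic energy at B3LYP-D3(BJ)/def2-SVP in the gas phase has come to 22.7 kcal/mol above the complex of the two partners; C8-C1 measures 2.34 Å (bond order 0.43), C2-C9 measures 1.84 Å (0.66). At 50% of that stretch the path is not yet at its end: the energy there lies 56.0 kcal/mol above the minimum at the product end of the path. The step has a reaction energy of -33.3 kcal/mol between the minima at the two ends of the path, in electronic energy at B3LYP-D3(BJ)/def2-SVP in the gas phase.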